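Student: If someone has only the drawn structures of this step, how close can they come to its barrier and its saddle point?

Let us begin with what the forecaster could see. It had the two reactants, `C1C[C:7]1=[O:1]` and `O=[C:2](O)[CH2:6][CH3:4]`, and the two products, `O=[C:2](O)[C:7]1([OH:1])CC1` and `[CH2:4]=[CH2:6]`. It was also told which bonds change and what was asked. It saw no energy, no length and no bond order from any calculation.

Read the structures yourself before we go on. In the reactants C2, the carboxyl carbon, is bonded to C6, and H4 sits on C4. In the products C2 is bonded to C7, the former H4 is bonded to O1, and C4 and C6 make up the small alkene. So C7-C2 forms and O1-H4 forms, while C6-C2 breaks and C4-H4 breaks. The reacting atoms form a ring of six atoms at the transition state.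

Now the reasoning. The forecaster reasoned that two strong sigma bonds have to be given up with no assistance from a neighbouring group. It thought that moving a carboxyl carbon between two carbons is intrinsically difficult, because C2 would have to carry two partial bonds at once. A high barrier was therefore expected. The forecaster argued that the three-membered ketone should bring the barrier down somewhat, since its carbonyl carbon should gain relief on becoming tetrahedral. The forecaster assumed the same relief would leave the energy balance close to even.

On the geometry, the forecaster pictured the exchange between the carbon atoms as the main feature of the transition state, and it expected C6-C2 to be stretched substantially. It reasoned that O1 would grow more basic as C7 is attacked, so H4 should be drawn toward O1 while staying partly bound to C4. With an even energy balance and both breaking bonds partly cleaved, the forecaster concluded that the transition state would be central.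

The energies are electronic energies at B3LYP-D3/TZVP in the gas phase, each side as the set optimised it, each molecule on its own: the energies and the saddle point come from the RGD1 data set, which assigned the saddle point to this reaction with a trained classifier and reports no path followed from it at a DFT level. Ours are the bond orders (Wiberg, IAO basis) and the IAO charges, at B3LYP-D3(BJ)/def2-SVP on the set's geometries.

Take the breaking carbon-carbon bond to begin with. The optimised saddle point has C6-C2 at 1.94 Å at the transition state, with a C6-C2 bond order of 0.48. The forecast of 2.10 Å for C6-C2 came out 0.16 Å too long.

Its counterpart on the other side of C2 is the new bond to C7. There the structure shows C7-C2 at 1.80 Å.

Next the hydrogen. H4 stands between its two partners, with C4-H4 at 1.20 Å and O1-H4 at 1.44 Å. About that distance to oxygen: the forecast of 1.35 Å for O1-H4 came out 0.09 Å too short, which counts as a hit.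

How far has each bond changed at the saddle point? For the two bonds at C2: C7-C2 has made 57% of its change in bond order, and C6-C2 has made 50% of its change in bond order. For the two bonds at H4: O1-H4 has made 30% of its change in bond order, and C4-H4 has made 34% of its change in bond order. On average the four forming and breaking bonds stand at 43% of their change in bond order. As for the look of the saddle point, the blind forecast that the transition state would be central holds: the transition state is central.

The energies remain. The two sides are separated by a reaction energy of 3.1 kcal/mol. For the back reaction the calculation finds a reverse barrier above the separate products that comes to 67.5 kcal/mol. In the forward direction there is a 70.6 kcal/mol barrier above the separate reactants. The blind forecast of 66.0 kcal/mol for the barrier came out 4.6 kcal/mol too low.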